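Two bonds have to be made in `O=[N+]([O-])c1cccc([C:9]([CH:1]=[C:7]=[O:10])=[O:5])c1.C1C[C:6](=[O:3])C1>>O=[N+]([O-])c1cccc([C:9]2=[CH:1][C:7](=[O:10])[O:3][C:6]3(CCC3)[O:5]2)c1`: O5-C6 and C7-O3. Nothing is broken outright as drawn, and the remaining changes are changes of bond order. C9-C1 rises to a double bond. O5-C9, C1-C7 and C6-O3 each drop to a single bond.

Now the two molecules. `[O:10]=[C:7]=[CH:1][C:9](=[O:5])c1cccc([N+](=O)[O-])c1` is a ketene: C7 carries O10 and is double-bonded to C1, the one carbon of the chain with a hydrogen on it. C1 is attached to the ketone carbon C9, which holds O5 and a benzene ring with a nitro group meta to the chain. So four atoms in a row, O5, C9, C1 and C7, run from the ketone oxygen to the ketene carbon, with two double bonds along them. `[O:3]=[C:6]1CCC1` is cyclobutanone: C6 is its carbonyl carbon, O3 its oxygen, and C6 is one corner of a four-membered ring.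

The ends of that row are what the cyclobutanone has to meet: O5 goes to C6 and C7 goes to O3, so the four atoms add across the two atoms of the carbonyl group. Read round the new bonds: O5 to C6, C6 to O3, O3 to C7, C7 to C1, C1 to C9, C9 back to O5. In the product `[O:10]=[C:7]1[CH:1]=[C:9](c2cccc([N+](=O)[O-])c2)[O:5][C:6]2(CCC2)[O:3]1` that ring has six members. C6 now carries both O3 and O5 and is the spiro carbon shared with the four-membered ring, C7 is a carbonyl carbon bearing O10 and O3, and the carbon-carbon double bond stands between C9 and C1, with the aryl ring still on C9. None of these changes touches the nitro group or the carbon-carbon bonds of the four-membered ring. All of it is one step, with one saddle point between the complex of the two molecules and the ring.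

No structure was relaxed in a solvent: each number there rests on single points at the gas-phase geometries and is set against the gas phase; energies are electronic, at B3LYP-D3(BJ)/def2-SVP, the barrier counted from the complex of the two partners; 0.5 kcal/mol or less counts as about the same. The calculation finds a barrier of 5.7 kcal/mol in the gas phase for this step. In the conductor-like model acetonitrile raises the barrier by 1.4 kcal/mol and toluene raises it by 0.8 kcal/mol. In SMD acetonitrile raises the barrier by 0.9 kcal/mol and toluene raises it by 0.2 kcal/mol: the second counts as about the same as in the gas phase. For toluene SMD leaves the barrier 0.6 kcal/mol below the conductor-like model's, the larger of the two gaps between the models. By charge is meant the IAO charge. The labelled atoms are the ketone oxygen O5 and ketone carbon C9, the ketene carbons C1 and C7 with the ketene oxygen O10, and the cyclobutanone carbon C6 with its oxygen O3, and at them O5-C6 and C7-O3 form, C9-C1 rises to a double bond, and O5-C9, C1-C7 and C6-O3 drop to a single bond. At the transition state the labelled atoms bear about as much charge, signs aside, as at the reactant end of the path. Of every 100 steps computed alike whose labelled atoms bear about as much charge, signs aside, at the transition state, acetonitrile in the conductor-like model lowers the barrier in 46, leaves it about the same in 36 and raises it in 18: this step is one of the 18 with the higher barrier; in SMD acetonitrile raises this step's barrier.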